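`Br/[CH:9]=[CH:3]/[CH:6]=[CH2:5].O=C[C:1](Cl)=[CH2:7]`

Note to self, reading the drawing alone: on one partner C9, at one end of the diene chain, carries the bromine, and C5 at the other end is a methylene end with no substituent. C3 and C6 between them carry only hydrogen. On the other partner C1 carries both the chlorine and the formyl group, and its neighbour C7 is a plain methylene end. The step as drawn is `Br/[CH:9]=[CH:3]/[CH:6]=[CH2:5].O=C[C:1](Cl)=[CH2:7]>>O=C[C@@:1]1(Cl)[CH2:5][CH:6]=[CH:3][C@@H:9](Br)[CH2:7]1`.

The step drawn here, read from left to right, is a Diels-Alder reaction.

C5-C1 forms and C9-C7 forms, and the drawn product has a ring of six atoms. C5-C6, C3-C9 and C1-C7 each drop to a single bond, and C6-C3 rises to a double bond. The saddle point in question is endo, with the formyl group s-cis to the C1-C7 double bond and the reacting atoms in a ring of six.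

From the structures one would expect the formyl group to be a strong acceptor that makes this partner reactive. The forecaster reasoned that the chlorine on the same carbon would add a slight further pull. The forecaster judged that the bromine would neither strongly speed nor strongly slow the step. From these points the forecaster inferred a figure for the barrier. Two pi bonds becoming two sigma bonds should release a good deal of energy, and the forecaster assumed that the quaternary carbon in the product would temper that release somewhat.

Now the height of the climb. Here the level is ωB97M-V/def2-TZVP//B3LYP-D3(BJ)/def2-SVP in the gas phase, energies are told in electronic energy and a barrier is measured from the separated molecules, save where something else is named. For this saddle point the calculation gives a barrier of 16.6 kcal/mol above the separated molecules, in electronic energy at ωB97M-V/def2-TZVP//B3LYP-D3(BJ)/def2-SVP in the gas phase. The blind forecast of 14.5 kcal/mol for the barrier in electronic energy above the separated molecules at ωB97M-V/def2-TZVP//B3LYP-D3(BJ)/def2-SVP in the gas phase came out 2.1 kcal/mol too low.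

Next, the same geometries under other levels: the barrier in electronic energy above the separated molecules in the gas phase, always with the saddle point and the minima on both sides as optimised at B3LYP-D3(BJ)/def2-SVP, comes to 9.6 kcal/mol at B3LYP-D3(BJ)/def2-SVP, 20.0 kcal/mol at B3LYP/6-31G(d), 7.8 kcal/mol at PBE0-D3(BJ)/def2-SVP, 17.9 kcal/mol at ωB97X-D/def2-TZVP and 16.6 kcal/mol at ωB97M-V/def2-TZVP. Taking the geometry's own level as the reference, in electronic energy in the gas phase, the change from B3LYP-D3(BJ)/def2-SVP to B3LYP/6-31G(d)//B3LYP-D3(BJ)/def2-SVP raises the barrier, counted from the separated molecules, by 10.4 kcal/mol. Then, in electronic energy in the gas phase, the change from B3LYP-D3(BJ)/def2-SVP to PBE0-D3(BJ)/def2-SVP//B3LYP-D3(BJ)/def2-SVP lowers the barrier, counted from the separated molecules, by 1.8 kcal/mol. And in electronic energy in the gas phase, the change from B3LYP-D3(BJ)/def2-SVP to ωB97X-D/def2-TZVP//B3LYP-D3(BJ)/def2-SVP raises the barrier, counted from the separated molecules, by 8.3 kcal/mol.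

Solvent comes last. For acetonitrile, going from the gas phase to a conductor-like polarizable continuum model of acetonitrile at B3LYP-D3(BJ)/def2-SVP, in electronic energy, moves the barrier, counted from the separated molecules, by 0.4 kcal/mol: the two values count as about the same, and going from the gas phase to the SMD (solvation model based on density) continuum model of acetonitrile at B3LYP-D3(BJ)/def2-SVP, in electronic energy, moves the barrier, counted from the separated molecules, by 1.0 kcal/mol: the two values count as about the same. For toluene, going from the gas phase to a conductor-like polarizable continuum model of toluene at B3LYP-D3(BJ)/def2-SVP, in electronic energy, moves the barrier, counted from the separated molecules, by 0.2 kcal/mol: the two values count as about the same, and going from the gas phase to the SMD (solvation model based on density) continuum model of toluene at B3LYP-D3(BJ)/def2-SVP, in electronic energy, moves the barrier, counted from the separated molecules, by 0.4 kcal/mol: the two values count as about the same.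

That leaves where the step leads. The step has a -49.4 kcal/mol reaction energy between the separate, relaxed molecules of the two sides, in electronic energy at ωB97M-V/def2-TZVP//B3LYP-D3(BJ)/def2-SVP in the gas phase. The blind forecast of -38.0 kcal/mol for the reaction energy in electronic energy between the separate, relaxed molecules of the two sides at ωB97M-V/def2-TZVP//B3LYP-D3(BJ)/def2-SVP in the gas phase came out 11.4 kcal/mol too high. The path shows a -46.4 kcal/mol reaction energy between the minima at the two ends of the path, in electronic energy at ωB97M-V/def2-TZVP//B3LYP-D3(BJ)/def2-SVP in the gas phase. The geometry's own level gives a -43.5 kcal/mol reaction energy between the minima at the two ends of the path, in electronic energy at B3LYP-D3(BJ)/def2-SVP in the gas phase.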